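`C[C@@H:7]1[CH:1]=[C:2](c2ccccc2Cl)[CH2:8][C:9]1=[O:4]`

Which bonds have to be made and broken between the labelled atoms, C7-C9 and C8-C9 among them, in `C[C@@H:7]1[CH:1]=[C:2](c2ccccc2Cl)[CH2:8][C:9]1=[O:4]>>C/[CH:7]=[CH:1]/[C:2](c1ccccc1Cl)=[CH2:8].[C-:9]#[O+:4]`?

As drawn, from left to right, this step is a cheletropic loss of carbon monoxide from a cyclic ketone to a diene.

What is the starting molecule? It is a five-membered carbocycle whose ring runs C7, C1, C2, C8, C9 and back to C7. C9 is the ketone carbon, double-bonded to O4 and flanked by C7 and C8. C1 and C2 carry the one carbon-carbon double bond of the ring.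

What sits at the reacting atoms? C7 bears a methyl group and one hydrogen, and it is the stereocentre of the ring. C1 bears one hydrogen. C2 bears the ortho-chlorophenyl group. C8 is a methylene carbon with two hydrogens. C9 bears nothing beyond O4 and its two ring neighbours.

Which bonds are lost? C7-C9 and C8-C9 break, the two ring bonds at the ketone carbon. No bond forms between atoms that are unbonded in the ketone.

What becomes of the bonds that remain? C7-C1 rises to a double bond, and C2-C8 rises to a double bond. C1-C2 drops to a single bond. C9-O4, a double bond in the ketone, is the triple bond of carbon monoxide `[C-:9]#[O+:4]`, drawn with the negative charge on C9 and the positive charge on O4.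

What is new in the organic product? The ring is gone, and the open-chain diene `[CH2:8]=[C:2](/[CH:1]=[CH:7]/C)c1ccccc1Cl` has its two double bonds on either side of C1-C2. C7 now bears its methyl group at a double bond drawn trans, and C8 is a methylene end.

Electronic energies in the gas phase, barriers from the reactant at its lowest located minimum; both levels on geometries from B3LYP-D3(BJ)/def2-SVP.

The barrier of this step: 53.1 kcal/mol at B3LYP/def2-SVP; 52.1 kcal/mol at B3LYP-D3(BJ)/def2-SVP; the move, -1.0 kcal/mol. Among the 378 steps of its class computed alike the median move is -1.1 kcal/mol; between -1.8 kcal/mol and -0.6 kcal/mol lie eight of ten: this step lies inside that span. The barrier at B3LYP/def2-SVP with the class's median added came within 0.7 kcal/mol of the barrier at B3LYP-D3(BJ)/def2-SVP in eight of ten or more of these steps: allow for as much on a next step of the class. On this step itself 53.1 kcal/mol with the median added gives 52.0 kcal/mol, 0.1 kcal/mol from the 52.1 kcal/mol at B3LYP-D3(BJ)/def2-SVP: within that allowance.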